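Which bonds have to be made and broken in the step `c1ccc([C:8]#[N+:5][S-:7])cc1.COC(=O)[CH:9]=[CH2:2]>>COC(=O)[C@H:9]1[S:7][N:5]=[C:8](c2ccccc2)[CH2:2]1`, and what barrier does the calculation give for it? The step drawn here, read from left to right, is a 1,3-dipolar cycloaddition of a nitrile sulfide to an alkene.

Two bonds have to be made: C8-C2 forms and S7-C9 forms. No atom leaves and no bond breaks outright. Two multiple bonds each give up one bond order instead: C8-N5, drawn as a triple bond in the reactant, is a double bond in the product, and C2-C9 drops to a single bond.

One molecule, `[S-:7][N+:5]#[C:8]c1ccccc1`, is benzonitrile sulfide. Its three-atom chain runs through C8, N5 and S7. C8 bears the phenyl ring and is triple-bonded to N5, N5 carries a formal positive charge, and S7, the terminal atom, carries a formal negative charge. The partner, `[CH2:2]=[CH:9]C(=O)OC`, is methyl acrylate. C2 is its terminal methylene carbon with two hydrogens, and C9 carries one hydrogen and the methyl ester group. The new bonds join the two ends of the chain to the two alkene carbons: the phenyl-bearing C8 goes to the methylene end C2, and the sulfur S7 goes to the ester-bearing C9. The sulfur-nitrogen bond, the phenyl ring and the ester group are present on both sides as drawn.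

The product holds a new five-membered ring of S7, N5, C8, C2 and C9, with no formal charges left on N5 and S7. In this ring C8 keeps the phenyl group, C2 is a methylene, and C9, with its hydrogen and ester group, is a stereocentre drawn as one enantiomer.

Geometries from B3LYP-D3(BJ)/def2-SVP; on them electronic energies in the gas phase, barriers from the complex of the two partners. The two molecules first bind to a complex that lies 10.9 kcal/mol below them at B3LYP-D3(BJ)/def2-SVP; from the separated molecules the saddle point stands at 0.8 kcal/mol: the barriers here count from the complex, where the climb starts. The depth of the complex is no sharp number here: in a double-zeta basis close partners borrow each other's basis functions, and that lowers both the complex and the transition state by a few kcal/mol against the separated molecules. This step's barrier is 11.7 kcal/mol at B3LYP-D3(BJ)/def2-SVP and 11.2 kcal/mol at B3LYP-D3(BJ)/def2-TZVP: it moves by -0.5 kcal/mol. Its class, 667 steps computed alike, has a median of +0.7 kcal/mol for that change, with eight of ten from +0.1 kcal/mol to +1.1 kcal/mol: this step lies under the lower end of that span. For a next step of this class computed alike: add the class's median to the barrier at B3LYP-D3(BJ)/def2-SVP and allow for 0.6 kcal/mol: in eight of ten or more of these steps the sum lay that near the barrier at B3LYP-D3(BJ)/def2-TZVP. On this step itself 11.7 kcal/mol with the median added gives 12.4 kcal/mol, 1.2 kcal/mol from the 11.2 kcal/mol at B3LYP-D3(BJ)/def2-TZVP: outside that allowance; with nothing added the two barriers lie 0.5 kcal/mol apart; this step is itself among the 667 steps counted.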